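The two reactants are `C=C[C:1](=[O:9])[CH:8]=[CH2:5]` and `C[C:6]1=[CH:7]C1`. In the ketone, the carbonyl carbon C1 carries two vinyl groups; one of them, C8 and its terminal methylene C5, takes part in the reaction along with the carbonyl oxygen O9, while the other vinyl group stays on C1 as a spectator. In the three-membered ring, the double bond joins C6, which bears a methyl group, to C7, which bears a hydrogen. The product `C=C[C:1]1=[CH:8][CH2:5][C@H:7]2C[C@@:6]2(C)[O:9]1` has a six-membered ring containing oxygen, fused to a cyclopropane. Two bonds are made: C5-C7 forms and O9-C6 forms. Within the ketone, C8-C1 rises to a double bond, while C1-O9 and C8-C5 drop to single bonds, as does C6-C7 in the three-membered ring. The reacting atoms form a ring of six atoms at the transition state, and the path treated is the endo one.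

From the structures, the forecaster reasoned that the ketone and the ring alkene should be well suited to each other electronically. The forecaster judged the three-membered ring to be the dominant factor. It reasoned that turning the ring's double bond into a single bond would relieve the ring, and that this should bring the barrier below that of an ordinary alkene. The forecaster expected the same relief to make the reaction energy more negative than usual for this kind of cycloaddition.

As to convention, the level is ωB97M-V/def2-TZVP//B3LYP-D3(BJ)/def2-SVP in the gas phase and the energies are given in electronic energy, unless something else is named; a barrier is counted from the separated molecules. For the saddle point the calculation gives a 9.7 kcal/mol barrier in electronic energy above the separated molecules at ωB97M-V/def2-TZVP//B3LYP-D3(BJ)/def2-SVP in the gas phase. The blind forecast of 17.0 kcal/mol for the barrier in electronic energy above the separated molecules at ωB97M-V/def2-TZVP//B3LYP-D3(BJ)/def2-SVP in the gas phase came out 7.3 kcal/mol too high. On the energy of the product side, the blind forecast of -44.0 kcal/mol for the reaction energy in electronic energy between the separate, relaxed molecules of the two sides at ωB97M-V/def2-TZVP//B3LYP-D3(BJ)/def2-SVP in the gas phase came out 12.2 kcal/mol too high.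

That barrier is one of several valid figures for the same saddle point. Turning to the kind of energy, going from electronic energy to electronic energy with zero-point energy at B3LYP-D3(BJ)/def2-SVP in the gas phase raises the barrier, counted from the separated molecules, by 1.4 kcal/mol. Next, going from electronic energy to enthalpy at B3LYP-D3(BJ)/def2-SVP in the gas phase moves the barrier, counted from the separated molecules, by 0.5 kcal/mol, which counts as about the same. The free energy of activation is the difference in free energy between the saddle point and the chosen starting point, thermal and entropic terms included. In its harmonic form, going from electronic energy to free energy (harmonic, 1 atm) at B3LYP-D3(BJ)/def2-SVP in the gas phase raises the barrier, counted from the separated molecules, by 14.1 kcal/mol. With the one-molar standard state, going from electronic energy to free energy (harmonic, 1 M) at B3LYP-D3(BJ)/def2-SVP in the gas phase raises the barrier, counted from the separated molecules, by 12.2 kcal/mol.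

The level of theory is the other variable, with the geometries kept fixed: on the geometries optimised at B3LYP-D3(BJ)/def2-SVP, the saddle point's and those of the minima on both sides, the barrier in electronic energy above the separated molecules in the gas phase comes to 3.4 kcal/mol at B3LYP-D3(BJ)/def2-SVP, 6.6 kcal/mol at B3LYP-D3(BJ)/def2-TZVP, 7.0 kcal/mol at M06-2X/6-31G(d), 4.4 kcal/mol at PBE0-D3(BJ)/def2-TZVP and 9.7 kcal/mol at ωB97M-V/def2-TZVP. Against the level of the geometries, going from B3LYP-D3(BJ)/def2-SVP to B3LYP-D3(BJ)/def2-TZVP//B3LYP-D3(BJ)/def2-SVP, in electronic energy in the gas phase, raises the barrier, counted from the separated molecules, by 3.2 kcal/mol. Likewise, going from B3LYP-D3(BJ)/def2-SVP to M06-2X/6-31G(d)//B3LYP-D3(BJ)/def2-SVP, in electronic energy in the gas phase, raises the barrier, counted from the separated molecules, by 3.6 kcal/mol. Returning to the convention's level and treating the low modes separately, one obtains a 23.9 kcal/mol barrier in free energy (low modes after Grimme, 1 atm) above the separated molecules at ωB97M-V/def2-TZVP//B3LYP-D3(BJ)/def2-SVP in the gas phase.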